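`[Rh+2:6]<-1<-2<-3<-4(<-[n:4]5c(C(=O)[NH:7]c6nn[nH]n6)cc(cc5-c5[cH:3]cccc5C)Cl)([O:1]C(=[O:5])C(C)(C)C)<-[c]5([c]4([c-]3(C)[c]2(C)[c]15C)C)C`

Your organic partner is a pyridine held on Rh6 through N4. A chlorine sits across the ring from N4, a tetrazolyl amide stands on one carbon beside N4, and a methylphenyl ring stands on the other, with C3-H3 on that outer ring. Look at the step. `[Rh+2:6]<-1<-2<-3<-4(<-[n:4]5c(C(=O)[NH:7]c6nn[nH]n6)cc(cc5-c5[cH:3]cccc5C)Cl)([O:1]C(=[O:5])C(C)(C)C)<-[c]5([c]4([c-]3(C)[c]2(C)[c]15C)C)C>>[Rh+2:6]<-1<-2<-3<-4<-5(<-[O:1]=C(C(C)(C)C)[OH:5])(<-[c]6([c]4(C)[c-]1([c]3(C)[c]62C)C)C)[c:3]1c(c(C)ccc1)-c1[n:4]5c(C(=O)[NH:7]c2nn[nH]n2)cc(Cl)c1` OrbMol v2 (a neural network potential) supplied both energies and geometries. The ligands on Rh6 at the start include pentamethylcyclopentadienyl and pivalate. The drawing omits it, but at the start C3 is in contact with Rh6. The complex is a cation with one charge, computed without a counterion. What happens at this metal? What happens here is a carbon-hydrogen cleavage at rhodium in which a bound carboxylate takes the hydrogen. By the drawing, Rh6-C3 and H3-O5 form, and C3-H3 breaks. Opening the carboxylate chelate comes before this step and is not in the barrier.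

The forecaster, given the drawing, the kind of step and a note on the starting form but no number, judged the start a crowded cation in which the contact of C3 with Rh6 had already paid part of the cost of approach. It took the free carbonyl oxygen O5 as well placed and electron-rich, fed by the bulky alkyl group, and it thought the electrophilic cationic metal made H3 acidic, so proton transfer along a cyclic path looked easy and the barrier modest. It then allowed for some extra cost: closing the new metallacycle forced the biaryl toward planarity, pressing the methyl beside the ring junction against the pyridine hydrogen, while the amide beside N4 pressed on the pentamethylcyclopentadienyl ring. The chloro group and the electron-poor amide, it reasoned, weakened the pyridine as a donor and kept the metal electrophilic, which partly offset that strain. For the end it weighed a strong new metal-carbon bond and the acid held through O1 against the lost carboxylate hold and the planarization strain, and it settled on a step slightly uphill. It pictured a fairly synchronous saddle, with Rh6-C3 almost formed and C3-H3 clearly stretched, the hydrogen about midway but still nearer carbon.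

Now the calculation. OrbMol v2 approximates ωB97M-V/def2-TZVPD; a small network trained at this level on like steps corrected its electronic energies. Electronic energies include no zero-point energy, while a hydrogen moves in this step. Gas-phase electronic energy is meant, counted from the starting minimum. The path crosses a saddle point 15.8 kcal/mol above the start and leaves a return barrier of 14.0 kcal/mol. The barrier comes from a single starting conformer. The guess of 11.5 kcal/mol for the barrier came out 4.3 kcal/mol too low. The end lies 1.8 kcal/mol above the start. The guess of 1.5 kcal/mol for end minus start ended up 0.3 kcal/mol too low.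

Where does the metal stand as the hydrogen leaves? Rh6-C3 moves from 2.64 Å through 2.22 Å at the top of the barrier to 2.03 Å. The forecast of 2.21 Å for Rh6-C3 at the transition state ended up 0.01 Å too short. How far has the hydrogen gone? C3-H3 moves from 1.08 Å in the starting form to 1.35 Å at the top of the barrier. The forecast of 1.36 Å for C3-H3 at the saddle point lay 0.01 Å too long. At the top of the barrier H3-O5 is 1.30 Å, in the final form 0.98 Å. The angle C3-H3-O5 is 165° at the top of the barrier. What do the other contacts on Rh6 do? In the starting form Rh6-O1 is 2.08 Å, at the top of the barrier 2.13 Å, in the final form 2.20 Å. At the top of the barrier Rh6-N4 reads 2.13 Å; it is 2.17 Å in the starting form and 2.15 Å in the final form. The angle O1-Rh6-C3 is 98° at the top of the barrier. The contact H7···O1 runs from 1.8 Å through 1.8 Å at the top of the barrier to 1.9 Å.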